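Take the drawn structures before anything else: `C1(=O)[C@@H](Cl)[C@H](O)[C@H](O)C=C1COCc1[c:2]c(cc(c1O)Cl)OC[CH:1]=[CH2:3]>>[C@@H]1([C@@H](O)[C@H](Cl)C(=O)C(COCc2[c:2]3c(cc(Cl)c2O)OC[CH:1][CH2:3]3)=C1)O`. C2 is a carbon of the benzene ring, and it carries a radical and no hydrogen. One neighbour of C2 bears the allyloxy oxygen, and the other bears the methylene of the long side chain. The allyl group hangs from that oxygen: a methylene, then C1, then the terminal methylene C3, with C1 and C3 joined by a double bond. The hydroxyl group and the chlorine of this ring stand neither on C2 nor next to it.

The change drawn is a closure of a six-membered ring by an aryl radical onto an allyl group.

Which bonds have to change? C3-C2 forms, and C3-C1 drops to a single bond. In the product, C1 carries the radical.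

What has to be known next? First, how close do C3 and C2 stand at the transition state? The transition state has C3-C2 at 2.34 Å at the saddle, and the product has C3-C2 measuring 1.51 Å at the end of the path. And how far has C3-C1 lengthened at that same saddle point? The optimised structures show a C3-C1 distance of 1.32 Å at the start of the path, a C3-C1 distance of 1.34 Å in the transition structure and a C3-C1 distance of 1.48 Å at the end of the path.

Geometry says nothing about cost, and two questions on energy remain open. The origin of the energies and structures is the neural network potential OrbMol v2. For everything below, gas-phase electronic energy is meant, measured from the reactant-side minimum.

How high is the climb to this transition state? The calculation finds a barrier that comes to 5.3 kcal/mol. The path was traced from one initial conformer.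

And where does the step finish? For the whole step, the computed figure is a reaction energy of -40.6 kcal/mol from the first minimum to the last. The potential approximates ωB97M-V in def2-TZVPD.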